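A single group separates the two reactions: the cation `C=C[C+](C=C)C(C)C` carries an isopropyl group on its central carbon, and the cation `C=C[C+](C=C)c1ccc(F)cc1` carries a 4-fluorophenyl group on that same carbon. Each cation also has two vinyl arms on this carbon, and the arms are alike in both structures. The isopropyl member reacts as drawn in `CC(C)[C+]([CH:9]=[CH2:5])[CH:6]=[CH2:7]>>CC(C)C1=[CH:6][CH2:7][CH2:5][CH+:9]1`, and the 4-fluorophenyl member as drawn in `Fc1ccc([C+]([CH:9]=[CH2:5])[CH:6]=[CH2:7])cc1>>Fc1ccc(C2=[CH:6][CH2:7][CH2:5][CH+:9]2)cc1`. The two arm ends, C5 and C7, join: C5-C7 forms. C5-C9 drops to a single bond, C6-C7 drops to a single bond, and the bond from the central carbon to C6 rises to a double bond. The product holds a five-membered ring. Its formal charge stands on C9. The varied group sits on neither end of the new bond. Its carbon is bonded to C6 and C9, and these two are bonded in turn to C5 and C7. What does the change on this carbon do to the barrier? Where does each transition state stand on the path, what charge sits on the ends of the new bond, and where does each step end?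

In this comparison, energies are given in electronic energy at ωB97M-V/def2-TZVP//B3LYP-D3(BJ)/def2-SVP in the gas phase and a barrier is counted from the reactant at its lowest located minimum, unless something else is named. Going from the 4-fluorophenyl member to the isopropyl member lowers the barrier in electronic energy above the reactant at its lowest located minimum at ωB97M-V/def2-TZVP//B3LYP-D3(BJ)/def2-SVP in the gas phase by 5.8 kcal/mol, from 12.4 kcal/mol to 6.6 kcal/mol. The bond to ask about at each saddle point is C5-C7, the one new bond of the step. For what follows, the charges are IAO charges and the bond orders are of Wiberg's kind, in the IAO basis, at B3LYP-D3(BJ)/def2-SVP. How far along the path does each saddle point stand? The transition state of the 4-fluorophenyl member is central, and the transition state of the isopropyl member is early. What charge sits on C7, one end of C5-C7, at the two saddle points? The charge on C7 at the transition state of the 4-fluorophenyl member, -0.18 e, and that at the transition state of the isopropyl member, -0.17 e, are about the same. C5, at the other end of that bond, is the next atom to look at. The 4-fluorophenyl member has a charge of -0.18 e on C5 at the transition state of the 4-fluorophenyl member, and the isopropyl member has a charge of -0.16 e on C5 at the transition state of the isopropyl member. Beyond the saddle points lies the ring product of each member, and the question now is where each step ends. The reaction energy in electronic energy between the reactant and the product, each at its lowest located minimum at ωB97M-V/def2-TZVP//B3LYP-D3(BJ)/def2-SVP in the gas phase for the isopropyl member, -22.2 kcal/mol, is lower than that for the 4-fluorophenyl member, -12.3 kcal/mol. The barriers can also be read from the calculation that supplied the geometries. The barrier in electronic energy above the reactant at its lowest located minimum at B3LYP-D3(BJ)/def2-SVP in the gas phase for the 4-fluorophenyl member, 14.9 kcal/mol, is higher than that for the isopropyl member, 9.0 kcal/mol.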